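In the reaction `CN(C)C(=O)[C@H:4]1[CH2:3][N:8](C)[C:5]1=O>>CN(C)C(=O)[CH:4]=[CH2:3].C[N:8]=[C:5]=O`, the groups at the reacting atoms can be read off the left-hand side. C4 carries one hydrogen and a dimethylamide group, attached through that group's carbonyl carbon. C3 is a methylene carbon. N8 bears a methyl group. C5 bears a doubly bonded oxygen, and N8 and C5 are the two ends of the ring's amide unit. As drawn, from left to right, this step is a [2+2] cycloreversion of a beta-lactam to an alkene and an isocyanate. The reactant `CN(C)C(=O)[C@H:4]1[CH2:3][N:8](C)[C:5]1=O` is a four-membered ring with the sequence C4, C3, N8, C5. On the right stand two separate molecules. `[CH2:3]=[CH:4]C(=O)N(C)C` is the alkene; it holds C4 and C3, with the dimethylamide group on C4 and C3 as its methylene end. `C[N:8]=[C:5]=O` is the isocyanate; it holds N8 and C5, with the methyl group on N8 and the oxygen on C5. Between the two sides, C4-C5 breaks and C3-N8 breaks. C4-C3 rises to a double bond, and N8-C5 rises to a double bond. Neither of these two is a new pair of atoms: each pair is already bonded in the ring. C4, drawn with a defined configuration on the left, has none on the right. By reaction energy is meant the difference between the separate, relaxed molecules of the two sides; all energies are electronic energies in the gas phase; both levels are run on one set of geometries, from B3LYP-D3(BJ)/def2-SVP. At B3LYP-D3(BJ)/def2-SVP this step's reaction energy is 21.6 kcal/mol; at B3LYP-D3(BJ)/def2-TZVP it is 14.2 kcal/mol: the reaction energy shifts by -7.4 kcal/mol. In this class, with 46 steps counted, the same change of level shifts the reaction energy by -6.6 kcal/mol in the median, by -7.4 kcal/mol to -6.4 kcal/mol in eight of ten; among those counted, this step lies at the lower end of that span. As to a further step of the class, its reaction energy at B3LYP-D3(BJ)/def2-SVP less 6.6 kcal/mol stands for the one at B3LYP-D3(BJ)/def2-TZVP, usually to within 0.8 kcal/mol, that span's farthest reach from its median; that margin is on the change of level alone. For this step the rule yields 21.6 kcal/mol less 6.6 kcal/mol, that is 15.0 kcal/mol, where B3LYP-D3(BJ)/def2-TZVP gives 14.2 kcal/mol; the difference, 0.8 kcal/mol, is inside the margin.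

How often such an estimate holds was counted on some computed cases of the class; for further cases it may hold less often.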